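The exam question: how high is the barrier of the step `C[C-:7](C)[N+:6]#[C:1]C1CC1.CN(C)[C:8]#[N:2]>>CN(C)[C:8]1=[N:2][C:7](C)(C)[N:6]=[C:1]1C1CC1`, given that one saddle point can be quoted as several different numbers?

In one partner, C7 carries two methyl groups and the formal negative charge, N6 carries the formal positive charge, and C1, triply bonded to N6, bears a cyclopropyl group. In the other partner, C8 bears a dimethylamino group and is triply bonded to the terminal nitrogen N2. Two bonds form, C1-C8 and C7-N2. The product as drawn carries a five-membered ring. C8-N2 and C1-N6, drawn triple in the partners, are drawn double in the product. The step drawn here, read from left to right, is a 1,3-dipolar cycloaddition of a nitrile ylide to a cyano group.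

Two things are open. How high does the saddle point stand in each kind of energy, and from which starting point is it counted?

The answer begins with its convention: what follows is electronic energy at ωB97M-V/def2-TZVP on geometries from B3LYP-D3(BJ)/def2-SVP in the gas phase, with each barrier counted from the separated molecules, wherever nothing else is named. On that footing the step has a barrier that comes to 4.6 kcal/mol above the separated molecules, in electronic energy at ωB97M-V/def2-TZVP//B3LYP-D3(BJ)/def2-SVP in the gas phase. Zero-point energy is the next term on the ladder, and the calculation arrives at a barrier that comes to 5.9 kcal/mol above the separated molecules, in electronic energy with zero-point energy at ωB97M-V/def2-TZVP//B3LYP-D3(BJ)/def2-SVP in the gas phase. Enthalpy then gives a barrier that comes to 5.3 kcal/mol above the separated molecules, in enthalpy at ωB97M-V/def2-TZVP//B3LYP-D3(BJ)/def2-SVP in the gas phase. Free energy brings a barrier that comes to 19.1 kcal/mol above the separated molecules, in free energy (harmonic, 1 atm) at ωB97M-V/def2-TZVP//B3LYP-D3(BJ)/def2-SVP in the gas phase. The treatment of low modes enters with a barrier that comes to 19.9 kcal/mol above the separated molecules, in free energy (low modes after Grimme, 1 atm) at ωB97M-V/def2-TZVP//B3LYP-D3(BJ)/def2-SVP in the gas phase.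

A standard state is the reference concentration or pressure at which each dissolved species is taken to be present. Its change appears in a barrier that comes to 17.2 kcal/mol above the separated molecules, in free energy (harmonic, 1 M) at ωB97M-V/def2-TZVP//B3LYP-D3(BJ)/def2-SVP in the gas phase. The same change, with the treatment of low modes, leads to a barrier that comes to 18.0 kcal/mol above the separated molecules, in free energy (low modes after Grimme, 1 M) at ωB97M-V/def2-TZVP//B3LYP-D3(BJ)/def2-SVP in the gas phase.

Each barrier so far starts from the separated molecules. The two partners also form a complex, and that minimum is a second starting point. Counted from it, the step has a barrier that comes to 12.9 kcal/mol above the complex of the two partners, in electronic energy at ωB97M-V/def2-TZVP//B3LYP-D3(BJ)/def2-SVP in the gas phase. The same count in free energy gives a barrier that comes to 16.0 kcal/mol above the complex of the two partners, in free energy (harmonic, 1 atm) at ωB97M-V/def2-TZVP//B3LYP-D3(BJ)/def2-SVP in the gas phase.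

The gap between the two zeros has a value of its own. Counted from the complex of the two partners the barrier in electronic energy at B3LYP-D3(BJ)/def2-SVP in the gas phase is 9.6 kcal/mol higher than counted from the separated molecules. Keep basis-set superposition in mind: with a double-zeta basis, partners that sit close use each other's basis functions, so the complex and the saddle point both come out a few kcal/mol too low relative to the separated molecules.

It remains to say where the step leads. The path has a reaction energy of -58.2 kcal/mol between the minima at the two ends of the path, in electronic energy at B3LYP-D3(BJ)/def2-SVP in the gas phase. The step has a reaction energy of -63.9 kcal/mol between the minima at the two ends of the path, in electronic energy at ωB97M-V/def2-TZVP//B3LYP-D3(BJ)/def2-SVP in the gas phase.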